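`O=[N+]([O-])c1ccc([N:5]=[N+:6]=[N-:8])cc1.C/[CH:3]=[CH:2]\C=O`

Two molecules meet here, and each carries a group beside its reacting atoms. One is an aryl azide: a chain of three nitrogens, N5, N6 and N8, with N5 bonded to a benzene ring. That ring bears a nitro group on the carbon opposite the one that holds N5. As drawn, N6 has a formal positive charge and N8, at the free end of the chain, a formal negative charge. The other molecule has a double bond between C3 and C2. C3 carries a methyl group and a hydrogen. C2 carries a hydrogen and an aldehyde group, whose carbonyl carbon is bonded directly to C2. As drawn, the methyl and aldehyde groups stand on the same side of that double bond.

The reaction as drawn is `O=[N+]([O-])c1ccc([N:5]=[N+:6]=[N-:8])cc1.C/[CH:3]=[CH:2]\C=O>>C[C@H:3]1[N:5](c2ccc([N+](=O)[O-])cc2)[N:6]=[N:8][C@H:2]1C=O`.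

As drawn, from left to right, this step is a 1,3-dipolar cycloaddition of an azide to an alkene.

Reading the two sides against each other, N5 joins C3 and N8 joins C2. Two bonds form, N5-C3 and N8-C2, and a ring of five atoms closes: N5, N6, N8, C2 and C3. In that ring, N5 keeps its aryl group, C3 its methyl group and C2 its aldehyde group. C3-C2 drops to a single bond. N5-N6 drops to a single bond as well. The formal charges on N6 and N8 are gone from the drawn ring.

Two pairs of atoms are to be followed from the reactant end of the path: N5 with C3, and N8 with C2. The setting, unless another is named: electronic energy, B3LYP-D3(BJ)/def2-SVP, the gas phase, with a barrier measured from the complex of the two partners. Bond orders are Wiberg bond orders in the IAO basis and charges are IAO charges.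

How far apart do N5 and C3 stand low on the climb, and N8 and C2? 2% of the way along the stretch of the path in which the bonds change, the electronic energy at B3LYP-D3(BJ)/def2-SVP in the gas phase lies 9.9 kcal/mol above the complex of the two partners; N5-C3 measures 2.50 Å (bond order 0.07), N8-C2 measures 2.70 Å (0.04).

Where does the transition state lie? The transition state comes at 46% of the stretch of the path in which the bonds change.

How high is that saddle point? The climb to it comes out as an 18.9 kcal/mol barrier above the complex of the two partners, in electronic energy at B3LYP-D3(BJ)/def2-SVP in the gas phase. Beside it stands a 23.0 kcal/mol barrier above the complex of the two partners, in electronic energy at ωB97M-V/def2-TZVP//B3LYP-D3(BJ)/def2-SVP in the gas phase.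

How far have the two forming bonds come by the transition state? The two forming bonds have made 36% of their change in bond order at the transition state, on average: by that measure (under 40% early, over 60% late) it is early; where it lies on the way, in per cent of the stretch, is another measure.

And what lengths and bond orders do N5-C3 and N8-C2 show further on? 50% of the way along the stretch of the path in which the bonds change, the electronic energy at B3LYP-D3(BJ)/def2-SVP in the gas phase lies 18.8 kcal/mol above the complex of the two partners; N5-C3 measures 2.06 Å (bond order 0.40), N8-C2 measures 2.13 Å (0.39). At 50% of that stretch the path is not yet at its end: the energy there lies 34.9 kcal/mol above the minimum at the product end of the path. For the whole step, the calculation gives a reaction energy that comes to -16.1 kcal/mol between the minima at the two ends of the path, in electronic energy at B3LYP-D3(BJ)/def2-SVP in the gas phase.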